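Two bonds have to be made in `CC(=O)/[CH:5]=[N+:4](/C)[CH2-:3].C/[CH:2]=[CH:6]\C=O>>CC(=O)[C@@H:5]1[N:4](C)[CH2:3][C@@H:2](C)[C@H:6]1C=O`: C5-C6 and C3-C2, and no bond is drawn as breaking. Read from the left, the ylide `[CH2-:3]/[N+:4](C)=[CH:5]\C(C)=O` holds a chain of three atoms, C3, N4 and C5. C3 is a methylene end with the formal negative charge, N4 carries the formal positive charge and a methyl group, and C5 carries an acetyl group and one hydrogen. The alkene `C/[CH:2]=[CH:6]\C=O` has a methyl group on C2 and a formyl group on C6, and C6-C2 drops to a single bond, as does N4-C5 of the ylide. C3-C2 joins the methylene end of the ylide to the methyl-bearing carbon of the alkene, and C5-C6 joins the acetyl-bearing carbon to the formyl-bearing carbon. The product `CC(=O)[C@H]1[C@H](C=O)[C@H](C)CN1C` holds a five-membered ring, with the acetyl and formyl groups on neighbouring ring carbons and the methyl group of the alkene on the next carbon along. As drawn, from left to right, this step is a 1,3-dipolar cycloaddition of an azomethine ylide to an alkene. The transition state treated in the calculation has the endo shape, with the formyl group as the reference group.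

The drawing leaves open the place of this transition state on the path, its height, and how C5-C6 and C3-C2 change relative to each other. Two conventions apply from here on. Energies are given in electronic energy at B3LYP-D3(BJ)/def2-SVP in the gas phase and a barrier is counted from the complex of the two partners, unless something else is named. Bond orders are Wiberg bond orders in the IAO basis. In the calculation, the path runs in one stage.

Where does the transition state lie? 22% of the stretch of the path in which the bonds change lies before the transition state. And how far have the two forming bonds changed by that place? At the transition state the two forming bonds stand, on average, at 23% of their change in bond order; under 40% counts as early and over 60% as late, so it is early; the per cent of the stretch measures something else, the place on the way. How high does the transition state stand over the complex? The calculation gives a 4.1 kcal/mol barrier in electronic energy above the complex of the two partners at B3LYP-D3(BJ)/def2-SVP in the gas phase. Beside it stands a 6.7 kcal/mol barrier in electronic energy above the complex of the two partners at ωB97M-V/def2-TZVP//B3LYP-D3(BJ)/def2-SVP in the gas phase.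

The distances to inspect are those of C5-C6 and C3-C2, the two bonds that the drawing requires: the point at 22% of the stretch of the path in which the bonds change has an electronic energy at B3LYP-D3(BJ)/def2-SVP in the gas phase of 4.1 kcal/mol above the complex of the two partners, with 2.70 Å for C5-C6 (bond order 0.13), 2.22 Å for C3-C2 (0.35). Do C5-C6 and C3-C2 change together or one after the other? Along the path C5-C6 lags behind C3-C2. In terms of place on the path, C3-C2 reaches half of its change at 30% of the stretch of the path in which the bonds change, and C5-C6 reaches half of its change at 64% of that stretch. Then the same two bonds, C3-C2 and C5-C6, are read once again: the point at 48% of the stretch of the path in which the bonds change has an electronic energy at B3LYP-D3(BJ)/def2-SVP in the gas phase of 6.5 kcal/mol below the complex of the two partners, with 2.47 Å for C5-C6 (bond order 0.32), 1.67 Å for C3-C2 (0.86).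

The point at 48% of that stretch is not the path's end: its energy stands 26.9 kcal/mol above the minimum at the product end of the path. The step has a reaction energy of -33.4 kcal/mol in electronic energy between the minima at the two ends of the path at B3LYP-D3(BJ)/def2-SVP in the gas phase. With the geometries unchanged, a better level, ωB97M-V/def2-TZVP, gives this step a reaction energy of -43.7 kcal/mol.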